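Student: If I take this one saddle point to other levels of theory, how high is the barrier at each of them?

Tutor: Let us begin with what sits around the reacting atoms in `CC[C@@H:8](C1CCC1)[C:9](=O)[N:2]=[N+:1]=[N-:7]>>CC[C@@H:8](C1CCC1)[N:2]=[C:9]=O.[N:1]#[N:7]`. On the left, C8 carries a hydrogen, an ethyl group and a cyclobutyl ring, a ring of four carbons, and it is bonded to the carbonyl carbon C9. C9 holds the azide chain through N2, and that chain runs on through N1 to N7. Now compare the two sides. C8-N2 forms, C8-C9 breaks, N2-N1 breaks, C9-N2 rises to a double bond, and N1-N7 rises to a triple bond. N1 and N7 leave as dinitrogen, while C9 ends up between N2 and its oxygen. The ethyl group and the cyclobutyl ring stay on C8 throughout.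

As drawn, from left to right, this step is a Curtius rearrangement.

The saddle point and the minima on both sides were optimised at B3LYP-D3(BJ)/def2-SVP, so that is the geometry's own level. Every other level we look at is a single point on those structures. The drawing tells us which bonds change, and it holds no energy. So two questions are open. How high does the saddle point stand above the reactant, and what energy lies between the two sides? A third question comes with them: what does each of the other levels give for those two numbers?

What follows is electronic energy at B3LYP-D3(BJ)/def2-SVP in the gas phase wherever nothing else is named, with each barrier counted from the reactant at its lowest located minimum. The calculation gives a barrier in electronic energy above the reactant at its lowest located minimum at B3LYP-D3(BJ)/def2-SVP in the gas phase that comes to 33.5 kcal/mol. For the whole step, it finds a -45.3 kcal/mol reaction energy in electronic energy between the separate, relaxed molecules of the two sides at B3LYP-D3(BJ)/def2-SVP in the gas phase.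

The next single point brings a barrier in electronic energy above the reactant at its lowest located minimum at B3LYP-D3(BJ)/6-31G(d)//B3LYP-D3(BJ)/def2-SVP in the gas phase that comes to 28.9 kcal/mol. The two sides of the step are separated by a -45.9 kcal/mol reaction energy in electronic energy between the separate, relaxed molecules of the two sides at B3LYP-D3(BJ)/6-31G(d)//B3LYP-D3(BJ)/def2-SVP in the gas phase. In electronic energy in the gas phase, the change from B3LYP-D3(BJ)/def2-SVP to B3LYP-D3(BJ)/6-31G(d)//B3LYP-D3(BJ)/def2-SVP lowers the barrier, counted from the reactant at its lowest located minimum, by 4.6 kcal/mol.

Another single point on the same structures has a barrier in electronic energy above the reactant at its lowest located minimum at PBE0-D3(BJ)/def2-SVP//B3LYP-D3(BJ)/def2-SVP in the gas phase that comes to 38.6 kcal/mol. The step as a whole comes with a -41.0 kcal/mol reaction energy in electronic energy between the separate, relaxed molecules of the two sides at PBE0-D3(BJ)/def2-SVP//B3LYP-D3(BJ)/def2-SVP in the gas phase. In electronic energy in the gas phase, the change from B3LYP-D3(BJ)/def2-SVP to PBE0-D3(BJ)/def2-SVP//B3LYP-D3(BJ)/def2-SVP raises the barrier, counted from the reactant at its lowest located minimum, by 5.1 kcal/mol.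

The last single point yields a barrier in electronic energy above the reactant at its lowest located minimum at PBE0-D3(BJ)/def2-TZVP//B3LYP-D3(BJ)/def2-SVP in the gas phase that comes to 33.1 kcal/mol. Across the step there stands a -44.8 kcal/mol reaction energy in electronic energy between the separate, relaxed molecules of the two sides at PBE0-D3(BJ)/def2-TZVP//B3LYP-D3(BJ)/def2-SVP in the gas phase. In electronic energy in the gas phase, the change from B3LYP-D3(BJ)/def2-SVP to PBE0-D3(BJ)/def2-TZVP//B3LYP-D3(BJ)/def2-SVP moves the barrier, counted from the reactant at its lowest located minimum, by 0.4 kcal/mol, which counts as about the same. Outside that comparison, ωB97M-V/def2-TZVP, which benchmarks usually find more accurate, gives this step a barrier of 25.8 kcal/mol and a reaction energy of -54.3 kcal/mol on the same geometries.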